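The reactant `N[C:6]1=CN(N)[C:3]1(N)[N:8]=[C:2]=O` is a four-membered ring that holds one nitrogen and three carbons. C3 is the saturated ring carbon. It carries a free amino group, it is bonded to the ring nitrogen, and through N8 it carries the isocyanate group whose central carbon is C2. C6 is the neighbouring ring carbon; it is one end of the ring double bond and bears an amino group of its own. The ring nitrogen carries a further amino group.

Which bonds must change to reach `Nc1cn(N)c(N)nc1=O`? With labels the step is `NN1C=[C:6](N)[C:3]1(N)[N:8]=[C:2]=O>>Nn1c[c:6](N)[c:2](=O)[n:8][c:3]1N`. C3-C6 breaks and C2-C6 forms, so C6 moves from C3 to the isocyanate carbon and the ring grows from four to six members. The reacting atoms C2, N8, C3 and C6 make up a ring of four atoms at the transition state.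

What would one expect from the structures alone? The forecaster reasoned that positive charge growing on C3 would be well carried by the three nitrogen atoms around it. It thought, mistakenly, that the electrons leaving with C6 would spread over the double bond toward the ring nitrogen; that pair lies in the ring plane, orthogonal to the π bond, and the nitrogen is a π donor. The forecaster argued that C2 would reach C6 comfortably only once the old bond had opened. It therefore expected C3-C6 to change before C2-C6, and it expected a path in two stages over one saddle point. The forecaster judged that charge separation should cost energy ahead of the payoff in the product, and it expected the transition state to be central.

Two conventions come ahead of the numbers: by bond order is meant the Wiberg bond order in the IAO basis, by charge the IAO charge. Further, barriers are counted from the minimum at the reactant end of the path; unless something else is named they are given in electronic energy, in the gas phase, at B3LYP-D3(BJ)/def2-SVP.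

Where do the atoms stand near the start of the stretch? The things to look at are the distance from the isocyanate carbon to C6 and the ring bond that has to go: at 3% of the stretch of the path in which the bonds change the electronic energy at B3LYP-D3(BJ)/def2-SVP in the gas phase is 14.0 kcal/mol above the minimum at the reactant end of the path, with C2-C6 at 2.33 Å (bond order 0.06), C3-C6 at 1.62 Å (0.87).

Where along this stretch does the saddle point sit? In the calculation the transition state lies at 49% of the stretch of the path in which the bonds change. On its position: the blind forecast that the transition state would be central holds: judged by how far the bond changes have come, the transition state is central.

How do the two bonds compare there? The calculation finds that C2-C6 and C3-C6 are about equally far along at the transition state. Along the path, C2-C6 reaches half of its change at 50% of the stretch of the path in which the bonds change, and C3-C6 reaches half of its change at 51% of that stretch. On the sequence: the blind forecast that C3-C6 would change before C2-C6 along the path stays open: the calculation does not settle it. On the shape of the path: the forecast that the path would run in two stages does not hold: the path has a single stage.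

How high is the climb? The calculation gives a barrier in electronic energy above the minimum at the reactant end of the path at B3LYP-D3(BJ)/def2-SVP in the gas phase that comes to 28.5 kcal/mol. A second level on the same geometries gives a barrier in electronic energy above the minimum at the reactant end of the path at ωB97M-V/def2-TZVP//B3LYP-D3(BJ)/def2-SVP in the gas phase that comes to 30.5 kcal/mol. On the height: the blind forecast of 24.0 kcal/mol for the barrier in electronic energy above the minimum at the reactant end of the path at B3LYP-D3(BJ)/def2-SVP in the gas phase lies 4.5 kcal/mol under the calculated value.

What is left to look at near the product end? Again the same two distances, now in the six-membered ring: at 95% of the stretch of the path in which the bonds change the electronic energy at B3LYP-D3(BJ)/def2-SVP in the gas phase is 4.3 kcal/mol above the minimum at the reactant end of the path, with C2-C6 at 1.57 Å (bond order 0.90), C3-C6 at 2.26 Å (0.04).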